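`C=[CH:7]/[N:2]=[C:5](/C)[CH:9](C)[OH:6]`

Four bonds are made or broken in this step. C7-H6 forms, while O6-H6 breaks, C9-C5 breaks and C7-N2 breaks. The starting molecule is `C=[CH:7]/[N:2]=[C:5](/C)[CH:9](C)[OH:6]`. In it the nitrogen N2 carries a vinyl group through C7 and is doubly bonded to C5. C5 bears a methyl group and the carbinol carbon C9, and C9 holds a methyl group and the hydroxyl oxygen O6 with its hydrogen H6. Once the three bonds are cut, the chain is in three parts. C9 and O6 stay joined, and C9-O6 rises to a double bond, which gives `C[CH:9]=[O:6]`. C5 and N2 stay joined, and C5-N2, drawn double in the reactant, is drawn triple in `CC#N`. The vinyl group takes up H6 at C7 and leaves as `C=C`. The whole change reads `C=[CH:7]/[N:2]=[C:5](/C)[CH:9](C)[OH:6]>>C[CH:9]=[O:6].C[C:5]#[N:2].C=[CH2:7]`.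

The atoms H6, O6, C9, C5, N2 and C7 follow one another along the chain, and the new bond between C7 and H6 joins the two ends. At the saddle point the reacting atoms form a ring of six atoms.

The saddle point and the minima on both sides of it were optimised at B3LYP-D3(BJ)/def2-SVP in the gas phase; each of the other levels is a single point on these structures. What is open can be put as questions. How high is the barrier of a step that cuts one molecule into three? What does each of the other levels give for it? By how much does each differ from the level of the geometries? For the energies one convention applies: barriers are counted from the minimum at the reactant end of the path; unless something else is named they are given in electronic energy, in the gas phase, at B3LYP-D3(BJ)/def2-SVP.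

As for the height of the barrier, with the saddle point and the minima on both sides kept as optimised at B3LYP-D3(BJ)/def2-SVP, the barrier in electronic energy above the minimum at the reactant end of the path in the gas phase comes to 78.4 kcal/mol at B3LYP-D3(BJ)/def2-SVP, 77.8 kcal/mol at B3LYP/def2-SVP, 87.0 kcal/mol at M06-2X/def2-TZVP and 86.9 kcal/mol at ωB97M-V/def2-TZVP.

The reaction energies come next, in the same order of levels. For the level of the geometries the result is a 10.2 kcal/mol reaction energy in electronic energy between the minima at the two ends of the path at B3LYP-D3(BJ)/def2-SVP in the gas phase. Leaving out the dispersion term yields a 7.6 kcal/mol reaction energy in electronic energy between the minima at the two ends of the path at B3LYP/def2-SVP//B3LYP-D3(BJ)/def2-SVP in the gas phase. The third level has a 9.1 kcal/mol reaction energy in electronic energy between the minima at the two ends of the path at M06-2X/def2-TZVP//B3LYP-D3(BJ)/def2-SVP in the gas phase. The fourth has a 7.6 kcal/mol reaction energy in electronic energy between the minima at the two ends of the path at ωB97M-V/def2-TZVP//B3LYP-D3(BJ)/def2-SVP in the gas phase.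

Now the shifts of the barrier against the level of the geometries. For the dispersion term, at B3LYP-D3(BJ)/def2-SVP, in electronic energy, the D3(BJ) dispersion term moves the barrier, counted from the minimum at the reactant end of the path, by 0.7 kcal/mol, which counts as about the same. For the third level, in electronic energy in the gas phase, the change from B3LYP-D3(BJ)/def2-SVP to M06-2X/def2-TZVP//B3LYP-D3(BJ)/def2-SVP raises the barrier, counted from the minimum at the reactant end of the path, by 8.5 kcal/mol. For the fourth level, in electronic energy in the gas phase, the change from B3LYP-D3(BJ)/def2-SVP to ωB97M-V/def2-TZVP//B3LYP-D3(BJ)/def2-SVP raises the barrier, counted from the minimum at the reactant end of the path, by 8.4 kcal/mol.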